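On seeing the structures, the forecaster thought of a cycloaddition in which a four-carbon chain adds across a carbon-carbon double bond and a cyclohexene comes out. Before anything is believed, the players have to be named: partner A is `[CH2:2]=[CH:4]/[CH:5]=[CH:9]\Cl`, which bears C2, C4, C5 and C9, and partner B is `[CH2:7]=[CH:8]C=O`, which bears C7 and C8. The drawn structures say what must happen. C2-C7 forms and C9-C8 forms, so a six-membered ring closes, with the chlorine on C9 and the formyl group on C8. The path in question is the exo one, with the formyl group s-cis to the C7-C8 double bond.

Which of the two new bonds would be made with the greater eagerness? The forecaster reasoned that the formyl group pulls electron density out of the double bond and leaves C7 as its poorest site. It reasoned that the chlorine on C9 gives lone-pair density into the chain and gathers the occupied frontier density at C2. From this the forecaster expected C2-C7 to be the shorter contact at the transition state and C9-C8 the longer one. The forecaster judged that the bond orders would stay short of the midpoint on average, and it guessed a central transition state.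

How high would the climb be? The forecaster argued that two molecules should pay in free energy for the loss of their translational and rotational freedom. It thought that the chlorine, placed cis on the terminus, would add to the cost of reaching the reactive shape of the chain. It also expected the exo approach to forgo a stabilisation that the other approach would have.

What has to be known now is the geometry of the saddle point, where the reacting atoms form a ring of six atoms. For the bond between the two methylene ends, the optimised structure has a C2-C7 distance of 2.02 Å at the transition state. On that contact, the forecast of 2.10 Å for C2-C7 was 0.08 Å too long, which counts as a hit. What about the bond at the chlorine-bearing carbon? There the same structure shows a C9-C8 distance of 2.62 Å. The forecast of 2.40 Å for C9-C8 was 0.22 Å too short. For scale, the finished ring has a C2-C7 distance of 1.53 Å at the product end of the path and a C9-C8 distance of 1.53 Å.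

A length alone does not tell how far a bond has come, and a second measure is needed; the bond orders are of Wiberg's kind, in the IAO basis and the charges are IAO charges, at B3LYP-D3(BJ)/def2-SVP. By that measure C2-C7 has covered 49% of the way to its product bond order at the transition state, and C9-C8 has covered 23% of the way to its product bond order. Over both of them, the two forming bonds have made 36% of their change in bond order on average. The calculation also assigns a synchronicity of 0.65 at the transition state. As to where the saddle point lies on the way, the blind forecast that the transition state would be central does not hold: this is an early transition state.

How much charge passes between the two molecules? In the calculation partner A has given up 0.11 e of charge at the transition state, and partner B has taken up 0.11 e of charge at the transition state.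

Only the energy remains, and an energy means nothing until its convention is fixed: energies are given in free energy (low modes after Grimme, 1 atm) at ωB97M-V/def2-TZVP//B3LYP-D3(BJ)/def2-SVP in the gas phase, unless something else is named, and a barrier is counted from the separated molecules. What does it take to bend each molecule into its shape at the saddle point? The answer comes in electronic energy: the electronic distortion energy of partner B at B3LYP-D3(BJ)/def2-SVP in the gas phase, 11.7 kcal/mol, is smaller than that of partner A, 22.7 kcal/mol. Against these costs stands an electronic interaction energy of -16.8 kcal/mol between the two distorted partners at the transition state at B3LYP-D3(BJ)/def2-SVP in the gas phase. Does the surrounding medium matter to the climb? For the polar case, going from the gas phase to the SMD (solvation model based on density) continuum model of acetonitrile at B3LYP-D3(BJ)/def2-SVP, in electronic energy, moves the barrier, counted from the separated molecules, by 0.5 kcal/mol, which counts as about the same. Where does the ring end up? The product side comes with a reaction energy of -26.6 kcal/mol in free energy (low modes after Grimme, 1 atm) between the separate, relaxed molecules of the two sides at ωB97M-V/def2-TZVP//B3LYP-D3(BJ)/def2-SVP in the gas phase. Finally the height itself, for which the computed path has a barrier of 41.2 kcal/mol in free energy (low modes after Grimme, 1 atm) above the separated molecules at ωB97M-V/def2-TZVP//B3LYP-D3(BJ)/def2-SVP in the gas phase. Set against that height, the blind forecast of 30.0 kcal/mol for the barrier in free energy (low modes after Grimme, 1 atm) above the separated molecules at ωB97M-V/def2-TZVP//B3LYP-D3(BJ)/def2-SVP in the gas phase was 11.2 kcal/mol too low.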